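Two amino groups, an acetyl group and an alkenyl group sit on one saturated carbon in the reactant of this step, drawn with its reacting atoms labelled as `C[C:2](=O)[C:6](N)(N)[C:8](C)=[CH2:5]>>C[C:2](=O)[CH2:5][C:8](C)=[C:6](N)N`. Steps of two public data sets, computed anew, with the same pattern of forming, breaking and order-changing bonds between the same elements make up its class. The reactant, `[CH2:5]=[C:8](C)[C:6](N)(N)[C:2](C)=O`, is an open chain with no ring and no formal charge. Its saturated carbon, C6, carries no hydrogen: its four bonds go to the two amino nitrogens, to C2 and to C8. C2 is the carbonyl carbon of a ketone, and beyond its oxygen and C6 it bears a methyl group. C8 is an alkene carbon that bears a methyl group and is joined to C6 by a single bond and to C5 by a double bond. C5 is the terminal methylene carbon of that alkene, with two hydrogens. All four reacting atoms are carbon; each nitrogen bears two hydrogens and stands outside the set of reacting atoms, as does the carbonyl oxygen. In the step, C6-C2 breaks and C5-C2 forms, so the acetyl group passes from C6 to C5 and its carbonyl stays as drawn. C6-C8 rises to a double bond and C5-C8 drops to a single bond. No hydrogen changes its atom. At the saddle point the reacting atoms C2, C5, C8 and C6 form a ring of four atoms. In the product, `C[C:2](=O)[CH2:5][C:8](C)=[C:6](N)N`, C5 is a methylene group linking C2 to C8, and C6 bears its two amino groups and the double bond to C8, which keeps its methyl group. The geometries come from B3LYP-D3(BJ)/def2-SVP; the barriers, electronic energies in the gas phase, count from the minimum at the reactant end of the path. The barrier of this step: 53.8 kcal/mol at B3LYP/def2-SVP; 53.6 kcal/mol at B3LYP-D3(BJ)/def2-SVP; the move, -0.2 kcal/mol. Among the 808 steps of its class computed alike the median move is -0.4 kcal/mol; between -1.4 kcal/mol and +0.4 kcal/mol lie eight of ten: this step lies inside that span. A small median move, -0.4 kcal/mol: what counts on a next step of this class computed alike is the allowance, 1.0 kcal/mol around the barrier at B3LYP/def2-SVP with the median added: it held in eight of ten or more of these steps. This step's own sum, 53.4 kcal/mol, misses its barrier at B3LYP-D3(BJ)/def2-SVP by 0.2 kcal/mol: within the allowance; with nothing added the two barriers lie 0.2 kcal/mol apart; this step is itself among the 808 steps counted.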